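Let us put the step on the board and read it slowly: `C[C:3]([O:7][C@@H:4](c1ccc(F)cc1)[CH:2]=[CH2:1])=[CH2:6]>>C[C:3](=[O:7])[CH2:6][CH2:1]/[CH:2]=[CH:4]\c1ccc(F)cc1`. On the left, C4 carries a hydrogen, O7 and a phenyl ring with fluorine at its para position. C4 is also joined to C2, and C2 is double-bonded to the methylene end C1. O7 links across to C3, which bears a methyl group and is double-bonded to a second methylene end, C6. So we have a chain of six atoms, running C1, C2, C4, O7, C3, C6, with a methylene end at each terminus.

Now we compare the two sides. C6-C1 forms and O7-C4 breaks. C3-O7 rises to a double bond, and C6-C3 drops to a single bond. C4-C2 rises to a double bond, and C2-C1 drops to a single bond. The right side is a ketone, with the fluorinated ring on the new alkene.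

The step drawn here, read from left to right, is a Claisen-type [3,3]-sigmatropic rearrangement of an allyl vinyl or allyl aryl ether, sulfide or amine.

We take the geometries from B3LYP-D3(BJ)/def2-SVP, where the saddle point and the minima on both sides are optimised. At that saddle point the reacting atoms form a ring of six atoms, a boat. Every other level on our board is a single point on those geometries. That leaves us with open questions. In which direction does the barrier shift at M06-2X/def2-TZVP and at ωB97M-V/def2-TZVP, and by how much? How high does it stand at each level?

Unless something else is named, barriers are counted from the reactant at its lowest located minimum and given in electronic energy, in the gas phase, at B3LYP-D3(BJ)/def2-SVP.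

We begin with the first single-point level: going from B3LYP-D3(BJ)/def2-SVP to M06-2X/def2-TZVP//B3LYP-D3(BJ)/def2-SVP, in electronic energy in the gas phase, raises the barrier, counted from the reactant at its lowest located minimum, by 8.0 kcal/mol. Now the second single-point level: going from B3LYP-D3(BJ)/def2-SVP to ωB97M-V/def2-TZVP//B3LYP-D3(BJ)/def2-SVP, in electronic energy in the gas phase, raises the barrier, counted from the reactant at its lowest located minimum, by 7.0 kcal/mol.

For the barriers themselves, the barrier in electronic energy above the reactant at its lowest located minimum in the gas phase, always with the saddle point and the minima on both sides as optimised at B3LYP-D3(BJ)/def2-SVP, comes to 27.9 kcal/mol at B3LYP-D3(BJ)/def2-SVP, 35.9 kcal/mol at M06-2X/def2-TZVP and 34.9 kcal/mol at ωB97M-V/def2-TZVP.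

Next we look at the whole step, from the reactant on the left to the ketone on the right. The calculation at the geometry's own level gives a reaction energy of -22.2 kcal/mol at B3LYP-D3(BJ)/def2-SVP in the gas phase, in electronic energy, between the reactant and the product, each at its lowest located minimum. The first single-point level gives a reaction energy of -18.7 kcal/mol at M06-2X/def2-TZVP//B3LYP-D3(BJ)/def2-SVP in the gas phase, in electronic energy, between the reactant and the product, each at its lowest located minimum. Last on the board comes a reaction energy of -20.4 kcal/mol at ωB97M-V/def2-TZVP//B3LYP-D3(BJ)/def2-SVP in the gas phase, in electronic energy, between the reactant and the product, each at its lowest located minimum.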